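We start from the groups on the reacting atoms in `CCC/[C:8](C)=[S+:5]/[O-:2].FC(F)[C:9]#[CH:7]>>CCC[C@@:8]1(C)[S:5][O:2][C:9](C(F)F)=[CH:7]1`. C8 carries a propyl group and a methyl group and is double-bonded to S5, and S5 holds O2 with its negative charge. On the alkyne, C9 carries the difluoromethyl group and C7 carries a hydrogen. As drawn, from left to right, this step is a 1,3-dipolar cycloaddition of a sulfine (a thiocarbonyl oxide) to an alkyne. In the drawn product, C8-C7 and O2-C9 are new bonds, C8-S5 drops to a single bond, C7-C9 drops to a double bond, and the ring has five atoms.

The forecaster reasoned that the propyl and methyl groups would make the sulfine electron rich at carbon and raise its occupied frontier orbital. It thought that the difluoromethyl group would pull electron density from the alkyne and lower its empty orbital. That pairing should put the barrier on the low side for a dipole and an alkyne. The forecaster argued that an alkyne would be a poorer partner than an alkene, and that the two alkyl groups on C8 would add some cost. The forecaster reasoned that the sulfine would trade its weak carbon-sulfur pi bond and its charge separation for two sigma bonds. The release should be large, but the forecaster judged that the product ring would cap it.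

Now we fix our convention: barriers are counted from the separated molecules; unless something else is named they are given in electronic energy, in the gas phase, at ωB97M-V/def2-TZVP//B3LYP-D3(BJ)/def2-SVP. From there the calculation places the saddle point at a barrier of 21.5 kcal/mol in electronic energy above the separated molecules at ωB97M-V/def2-TZVP//B3LYP-D3(BJ)/def2-SVP in the gas phase. The blind forecast of 15.0 kcal/mol for the barrier in electronic energy above the separated molecules at ωB97M-V/def2-TZVP//B3LYP-D3(BJ)/def2-SVP in the gas phase came out 6.5 kcal/mol too low.

We can now walk through the kinds of energy. Zero-point energy comes first, and we write a barrier of 22.3 kcal/mol in electronic energy with zero-point energy above the separated molecules at ωB97M-V/def2-TZVP//B3LYP-D3(BJ)/def2-SVP in the gas phase. The enthalpy of activation is the difference in enthalpy between the saddle point and the reactants, which adds thermal energy and the pressure-volume term to the electronic energy. For enthalpy we have a barrier of 21.8 kcal/mol in enthalpy above the separated molecules at ωB97M-V/def2-TZVP//B3LYP-D3(BJ)/def2-SVP in the gas phase. Free energy comes next, with a barrier of 35.3 kcal/mol in free energy (harmonic, 1 atm) above the separated molecules at ωB97M-V/def2-TZVP//B3LYP-D3(BJ)/def2-SVP in the gas phase. The treatment of the low modes brings us to a barrier of 36.0 kcal/mol in free energy (low modes after Grimme, 1 atm) above the separated molecules at ωB97M-V/def2-TZVP//B3LYP-D3(BJ)/def2-SVP in the gas phase. The standard state is the last choice, and the harmonic treatment then has a barrier of 33.4 kcal/mol in free energy (harmonic, 1 M) above the separated molecules at ωB97M-V/def2-TZVP//B3LYP-D3(BJ)/def2-SVP in the gas phase. With the low modes treated as before, we arrive at a barrier of 34.1 kcal/mol in free energy (low modes after Grimme, 1 M) above the separated molecules at ωB97M-V/def2-TZVP//B3LYP-D3(BJ)/def2-SVP in the gas phase.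

What about the zero itself? Moving it, we get a barrier of 25.8 kcal/mol in electronic energy above the complex of the two partners at ωB97M-V/def2-TZVP//B3LYP-D3(BJ)/def2-SVP in the gas phase. In free energy the same start gives a barrier of 28.6 kcal/mol in free energy (low modes after Grimme, 1 M) above the complex of the two partners at ωB97M-V/def2-TZVP//B3LYP-D3(BJ)/def2-SVP in the gas phase. We can put the same question to the functional used for the geometries. Counted from the complex of the two partners the barrier in electronic energy at B3LYP-D3(BJ)/def2-SVP in the gas phase is 8.1 kcal/mol higher than counted from the separated molecules. Keep basis-set superposition in mind: with a double-zeta basis, partners that sit close use each other's basis functions, so the complex and the saddle point both come out a few kcal/mol too low relative to the separated molecules.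

Where does the step lead? The step has a reaction energy in electronic energy between the separate, relaxed molecules of the two sides at ωB97M-V/def2-TZVP//B3LYP-D3(BJ)/def2-SVP in the gas phase that comes to -51.8 kcal/mol. The blind forecast of -42.0 kcal/mol for the reaction energy in electronic energy between the separate, relaxed molecules of the two sides at ωB97M-V/def2-TZVP//B3LYP-D3(BJ)/def2-SVP in the gas phase came out 9.8 kcal/mol too high. The path has a reaction energy in electronic energy between the minima at the two ends of the path at ωB97M-V/def2-TZVP//B3LYP-D3(BJ)/def2-SVP in the gas phase that comes to -47.6 kcal/mol. We also find a reaction energy in electronic energy between the minima at the two ends of the path at B3LYP-D3(BJ)/def2-SVP in the gas phase that comes to -55.3 kcal/mol.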